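`CO[C@H:4]1[CH:1]=[C:8](C[Si](C)(C)C)[C:5]1=O`

Which of the bonds C5-C4, C5-C8, C1-C4 and C8-C1 have to be made or broken in `CO[C@H:4]1[CH:1]=[C:8](C[Si](C)(C)C)[C:5]1=O>>CO/[CH:4]=[CH:1]\[C:8](C[Si](C)(C)C)=[C:5]=O`? The step drawn here, read from left to right, is an electrocyclic ring opening of a cyclobutenone to a vinylketene.

What is the reactant? It is a four-membered ring of carbon atoms, running C4, C1, C8, C5 and closed by the bond from C5 back to C4. C1 and C8 share the ring's carbon-carbon double bond. C5 is a ketone carbon, joined by a double bond to an oxygen outside the ring, and it stands between C8 and C4.

What sits on the reacting atoms? C4 is a saturated stereocentre, carrying one hydrogen and a methoxy group. C1 carries one hydrogen. C8 carries a trimethylsilylmethyl group, whose methylene carbon links it to the silicon. C5 carries its carbonyl oxygen and nothing else outside the ring.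

Which bonds change, and how? One bond breaks: C5-C4, the ring bond between the ketone carbon and the carbon with the methoxy group. No bond forms between atoms that were apart in the reactant. The other three bonds stay in place and change their order: C5-C8 rises to a double bond, C1-C4 rises to a double bond, and C8-C1 drops to a single bond.

What is new in the product? The ring has opened, and `CO/[CH:4]=[CH:1]\[C:8](=[C:5]=O)C[Si](C)(C)C` is a chain. C4 is no longer a stereocentre, and the C1-C4 double bond is drawn with the methoxy group and C8 cis. C5 now bears two double bonds, one to C8 and one to oxygen, which make up the ketene unit.

B3LYP-D3(BJ)/def2-SVP, gas phase, for energies, geometries and harmonic frequencies alike; in this class one molecule passes through the saddle point, and both barriers count from the reactant at its lowest located minimum. Added here is the change in zero-point energy, the energy that a molecule's vibrations keep even at absolute zero. This reaction's barrier: 34.9 kcal/mol in electronic energy, 32.9 kcal/mol with zero-point energy; the correction is -2.0 kcal/mol. Over 606 counted reactions of the class: a median of -1.7 kcal/mol, -1.9 kcal/mol to -1.5 kcal/mol for four in five. What to try on a further reaction of the class: take off 1.7 kcal/mol, allow a margin of 0.2 kcal/mol; at least four cases in five stayed inside that. For this reaction the median correction gives 33.2 kcal/mol, the computed barrier 32.9 kcal/mol: a gap of 0.3 kcal/mol, outside the margin.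

How often such an estimate holds was counted on some computed cases of the class; for further cases it may hold less often.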